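`n1c[s:5][c:4]([c:7]1[CH3:9])-[c:2]1[cH:1]cc(c[c:3]1C([F:6])(F)F)CNC(=O)[C@H]1N(C[C@H](O)C1)C(CC(C)(C)C)=O`

Start with what flanks C4-C2, the bond joining the benzene ring to the five-membered ring that holds S5 and a ring nitrogen. `n1c[s:5][c:4]([c:7]1[CH3:9])-[c:2]1[cH:1]cc(c[c:3]1C([F:6])(F)F)CNC(=O)[C@H]1N(C[C@H](O)C1)C(CC(C)(C)C)=O` Around C4-C2, S5 is bare, C7 bears a methyl group, C1 bears a hydrogen and C3 bears a trifluoromethyl group. The benzene ring also carries, opposite C2, a methylene linked to an amide nitrogen, and that amide leads on to a five-membered nitrogen ring bearing a hydroxyl group, capped by an acyl chain ending in a tert-butyl group. What happens here is a turn around the bond between two aromatic rings, through the flat form. In the flat form C7 lines up with C1, and S5 with C3. Labels to track: H9 on the methyl of C7, H1 on C1, and F6 on the trifluoromethyl group. Both energies and geometries are those of a neural network potential, OrbMol v2.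

The forecaster saw one substituent on each ring flanking C4-C2 and judged that the start had to be strongly twisted, yet short of a right angle, since the five-membered ring splayed its neighbours outward and a fully perpendicular form gave up the last of the conjugation. For the flat crossing it took the better pairing, with the methyl on C7 meeting only H1 and S5 meeting the trifluoromethyl group. The methyl could rotate to present a favourable face, which kept that contact to a minor cost. The main penalty, it reasoned, lay in S5 pressing against F6, although sulfur carried no substituent and its long bonds and the wide exterior angle left some room. The trifluoromethyl group could turn until a pair of fluorines straddled S5, the ring bonds could bend outward, the central bond could stretch a little, and a weak attraction between S5 and fluorine might help. Recovered conjugation offset only a small part of this strain, so the forecaster settled on a moderate barrier.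

Now the output, beginning with the twist, where the forecast committed itself first. At the transition state the twist about C4-C2 comes to 2°; it is about 85° in the form it leaves and about 65° in the form it reaches. The torsion C7-C4-C2-C3 is -176° at the saddle. The guess for the twist at the start, 63°, lay about 22° too narrow. Next come the contacts at the crossing. Where C7 passes C1, the nearest approach is H9···H1 at 1.97 Å. Where S5 passes C3, S5···F6 closes to 2.81 Å at the saddle. Then the frame around the bond. The angle C4-C2-C3 goes from 123° in the form it leaves to 128° at the transition state and to 124° in the form it reaches. In the form it leaves C4-C2 is 1.48 Å, at the saddle point 1.49 Å, in the form it reaches 1.48 Å. The potential approximates ωB97M-V with def2-TZVPD. Last, the energy. The measure is gas-phase electronic energy, from the starting form. The passage costs a 10.9 kcal/mol barrier. The path was followed from a single initial conformer. For the barrier the forecast stood at 10.0 kcal/mol, 0.9 kcal/mol too low. The end minus the start is 0.2 kcal/mol, too little to call one the lower. Only this passage was computed, not the one that brings C7 past C3.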